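Both sides of this step hold the same atoms joined by the same bonds, and both sides draw alike: `Nc1cc(Cl)c(S(N)(=O)=O)c[c:7]1-[c:3]1n[n:11][c:10]([SH:1])[n:8]1-[c:2]1[c:5]([Cl:4])ccc[cH:9]1`. You asked how the chlorophenyl ring gets past the triazole, and the answer begins with finding the single bond that carries the whole motion, N8-C2. Both energies and geometries rest on a neural network potential named OrbMol v2. Now read the drawing around that bond: N8 belongs to the triazole ring and C2 belongs to the phenyl ring, with each ring hanging on the other by that one link. The step is a rotation about the bond linking two aromatic rings, by way of the flat form. Each ring offers a pair of neighbours to the other as it swings round. Of the four atoms beside the axis, C5 bears a chlorine, C9 bears a hydrogen, C3 bears an aryl ring and C10 bears a sulfur substituent. Further out, the benzene ring on the triazole carries an amino group, a chlorine and a sulfonamide group, and the triazole carries its thiol.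

The drawing leaves several things open. How far does the phenyl ring swing? Which neighbour meets which on the way through? Does the link itself give a little? Does anything else on the molecule move along? And what does the passage cost?

Take the swing first. In the form it leaves the twist of one ring against the other is about 80°, at the saddle point 9°, in the form it reaches about 75°. At the saddle point the torsion C3-N8-C2-C5 comes to -173°. Next come the meetings, the heart of your question. At the saddle point C3 faces C9 and C10 faces C5. Where C3 passes C9, C7···H9 closes to 2.14 Å in the transition state. At the transition state, where C10 meets C5, S1···Cl4 is down to 2.87 Å. Now check the frame around the turning link. N8-C2 runs from 1.43 Å in the form it leaves to 1.45 Å at the transition state and to 1.42 Å in the form it reaches. The angle N8-C2-C9 runs from 119° through 118° at the saddle point to 120°. The thiol joins in too. C10-S1 turns as well on the way. The torsion N11-C10-S1-H1 is -17° at the saddle. The potential imitates ωB97M-V in def2-TZVPD. With the shapes in hand, turn to the energies. The zero is the first minimum, in gas-phase electronic energy. The passage demands a climb of 30.9 kcal/mol to the saddle point and, once over the top, leaves a return barrier of 29.8 kcal/mol standing behind it. The path was followed from a single starting conformer. The end lies 1.1 kcal/mol above the start. A second flat form, C3 beside C5, was left out.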